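Which bonds have to be made and which undone is read from the labelled reaction `C=C[C:1]#[N+:3][O-:6].[CH2:2]=[S:7]>>C=C[C:1]1=[N:3][O:6][CH2:2][S:7]1`. The step drawn here, read from left to right, is a 1,3-dipolar cycloaddition of a nitrile oxide to a thiocarbonyl group. On the left stand two separate molecules: the nitrile oxide `C=C[C:1]#[N+:3][O-:6]` and thioformaldehyde `[CH2:2]=[S:7]`, in which C2 and S7 share a double bond. On the right stands one molecule, `C=C[C:1]1=[N:3][O:6][CH2:2][S:7]1`, a five-membered ring of C1, N3, O6, C2 and S7. Two bonds are new on the product side: C1-S7 joins the nitrile carbon to sulfur, and O6-C2 joins the oxide oxygen to the methylene carbon. No drawn bond is gone outright. C1-N3 drops to a double bond, and S7-C2 drops to a single bond. In the nitrile oxide, N3 carries a positive and O6 a negative formal charge; the product is drawn with no formal charges. C1 bears a vinyl group, and C2 is a methylene end with two hydrogens. Geometries, harmonic frequencies and energies are all computed at B3LYP-D3(BJ)/def2-SVP in the gas phase; both reaction energies are differences between the separate, relaxed molecules of the two sides, product side less reactant side; throughout this class two molecules become one; free energies are for ideal gases at 298.15 K, each species at 1 atm. This step's reaction energy: -43.7 kcal/mol in electronic energy, -27.1 kcal/mol in free energy; the correction is +16.6 kcal/mol. +13.7 kcal/mol is the entropy term by itself: two freely moving molecules have become one, which trades translation and rotation for vibration; the rest of the correction, +2.9 kcal/mol, is zero-point energy and thermal enthalpy. Taking every class together, over 22,021 computed steps in which two molecules become one, none larger than 28 non-hydrogen atoms, the median of the corrections is +18.1 kcal/mol and four in five fall between +16.1 kcal/mol and +19.7 kcal/mol; for a similar step of a class not counted here: add 18.1 kcal/mol to its electronic reaction energy; margin 2.0 kcal/mol. The margin is too narrow for some kinds of joining, though, whose correction is only about 15 kcal/mol. In this one class 71 steps are counted: median correction +16.5 kcal/mol, four fifths of them between +15.3 kcal/mol and +18.0 kcal/mol; this step's own correction lies inside that range. The class's rule gives a further step's reaction energy in free energy as its electronic reaction energy plus 16.5 kcal/mol, give or take 1.5 kcal/mol, as far as that range reaches from the median; what the margin covers is the correction's spread, not the error of a reaction energy. The coarser rule, worked on this step, gives -25.6 kcal/mol where the calculation has -27.1 kcal/mol: 1.5 kcal/mol apart, inside the coarser rule's margin of 2.0 kcal/mol. With the class known, -43.7 kcal/mol plus 16.5 kcal/mol comes to -27.2 kcal/mol, which leaves 0.1 kcal/mol to the computed -27.1 kcal/mol, inside the class's margin of 1.5 kcal/mol; on this step the class's rule is the closer of the two. With the geometries unchanged, a better level, ωB97M-V/def2-TZVP, gives this step an electronic reaction energy of -51.1 kcal/mol.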